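`C/[CH:3]=[CH:6]/[CH2:7][CH2:1]/[CH:5]=[CH:9]/[N+](=O)[O-]`

One bond has to be made, C3-C9, and one has to be broken, C7-C1, in this reaction: `C/[CH:3]=[CH:6]/[CH2:7][CH2:1]/[CH:5]=[CH:9]/[N+](=O)[O-]>>C[C@H:3]([CH:6]=[CH2:7])[C@@H:9]([N+](=O)[O-])[CH:5]=[CH2:1]`. As drawn, from left to right, this step is a Cope rearrangement.

The reactant is an open chain of seven carbon atoms, with a methyl group at one end and a nitro group at the other. It holds two double bonds, C3-C6 and C5-C9, both drawn trans. Between them stand two methylene carbons, C7 and C1, joined by the single bond that has to go. C3 bears the methyl group and one hydrogen, and C9 bears the nitro group and one hydrogen. C6 and C5 each carry one hydrogen. The nitro group has a formal plus charge on nitrogen and a formal minus charge on one oxygen, and the molecule as a whole is neutral. Along the chain, C3 and C9 have four atoms between them.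

Neither side of the reaction holds a ring. At the saddle point, the reacting atoms C3, C6, C7, C1, C5 and C9 form a ring of six atoms, in the shape of a boat. The double bonds shift in the same step: C3-C6 drops to a single bond, C5-C9 drops to a single bond, C6-C7 rises to a double bond and C1-C5 rises to a double bond.

New in the product is the C3-C9 bond, which links two stereocentres. C3 now bears a vinyl group made of C6 and C7, and C9 bears a vinyl group made of C5 and C1.

Barriers from the reactant at its lowest located minimum, in electronic energy, in the gas phase, on geometries optimised at B3LYP-D3(BJ)/def2-SVP. -0.2 kcal/mol: by so much this step's barrier moves from B3LYP-D3(BJ)/def2-SVP, 36.2 kcal/mol, to B3LYP-D3(BJ)/def2-TZVP, 36.0 kcal/mol. The class's own record, 506 steps computed alike: a median move of -0.3 kcal/mol, eight of ten from -1.0 kcal/mol to +0.7 kcal/mol: this step lies inside that span. Between B3LYP-D3(BJ)/def2-SVP and B3LYP-D3(BJ)/def2-TZVP the class's median move is small, -0.3 kcal/mol: on a next step of this class computed alike it is the allowance that counts: 1.0 kcal/mol around the barrier at B3LYP-D3(BJ)/def2-SVP with the median added, as in eight of ten or more of these steps. On this step itself 36.2 kcal/mol with the median added gives 35.9 kcal/mol, 0.1 kcal/mol from the 36.0 kcal/mol at B3LYP-D3(BJ)/def2-TZVP: within that allowance. With the geometries unchanged, a better level, ωB97M-V/def2-TZVP, gives this step a barrier of 44.9 kcal/mol.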